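`O=[S:8]1(=O)[CH2:7][CH:4]=[CH:2][C:1](c2ccccc2F)=[CH:10][CH2:6]1`

What sits on the atoms that react? S8 carries two oxygens and is bonded to the methylene carbons C6 and C7. C7 is bonded to C4 and C6 to C10. C4 is double-bonded to C2, C1 is double-bonded to C10, and a fluorophenyl group stands on C1. The ring has seven members. As drawn, the step runs `O=[S:8]1(=O)[CH2:7][CH:4]=[CH:2][C:1](c2ccccc2F)=[CH:10][CH2:6]1>>O=[S:8]=O.Fc1ccccc1/[C:1](=[CH:2]/[CH:4]=[CH2:7])[CH:10]=[CH2:6]`.

As drawn, from left to right, this step is a cheletropic loss of sulfur dioxide from a 2,7-dihydrothiepine 1,1-dioxide to a hexa-1,3,5-triene whose middle double bond is cis along the chain.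

Which bonds have to change? C7-S8 and C6-S8 break. In the drawing, C7-C4, C2-C1 and C10-C6 rise to double bonds, while C4-C2 and C1-C10 drop to single bonds.

What would one expect from the structures? The forecaster reasoned that both bonds to sulfur would stretch in a single motion. It reasoned that their electrons would feed the ring's π system. It expected one concerted path and no biradical route. The forecaster argued that the system would trade two carbon-sulfur bonds for one extra carbon-carbon π bond and a free sulfur dioxide molecule. It expected the new π bond and the extended conjugation to repay that loss only in part. The forecaster concluded that the step should be mildly uphill in electronic energy.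

Before any figure can be trusted, its terms must be fixed. Energies are given in electronic energy at ωB97M-V/def2-TZVP//B3LYP-D3(BJ)/def2-SVP in the gas phase, unless something else is named, and a barrier is counted from the reactant at its lowest located minimum.

So how high is the climb? The calculation gives a 37.6 kcal/mol barrier in electronic energy above the reactant at its lowest located minimum at ωB97M-V/def2-TZVP//B3LYP-D3(BJ)/def2-SVP in the gas phase. The blind forecast of 27.0 kcal/mol for the barrier in electronic energy above the reactant at its lowest located minimum at ωB97M-V/def2-TZVP//B3LYP-D3(BJ)/def2-SVP in the gas phase was 10.6 kcal/mol too low.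

But is that the only figure one may call the barrier? Next comes a 34.8 kcal/mol barrier in electronic energy with zero-point energy above the reactant at its lowest located minimum at ωB97M-V/def2-TZVP//B3LYP-D3(BJ)/def2-SVP in the gas phase.

The enthalpy of activation is the heat content of the saddle point minus that of the reactant, at constant pressure, with vibrational energy included. For this step the calculation has a 35.4 kcal/mol barrier in enthalpy above the reactant at its lowest located minimum at ωB97M-V/def2-TZVP//B3LYP-D3(BJ)/def2-SVP in the gas phase.

And free energy? The harmonic route arrives at a 33.5 kcal/mol barrier in free energy (harmonic, 1 M) above the reactant at its lowest located minimum at ωB97M-V/def2-TZVP//B3LYP-D3(BJ)/def2-SVP in the gas phase. What do the low modes do? Their treatment yields a 33.8 kcal/mol barrier in free energy (low modes after Grimme, 1 M) above the reactant at its lowest located minimum at ωB97M-V/def2-TZVP//B3LYP-D3(BJ)/def2-SVP in the gas phase.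

Does the method matter, with the structures left alone? Keeping the structures of the saddle point and of the minima on both sides as B3LYP-D3(BJ)/def2-SVP gave them, the barrier in electronic energy above the reactant at its lowest located minimum in the gas phase is 20.6 kcal/mol at B3LYP-D3(BJ)/def2-SVP, 21.3 kcal/mol at B3LYP/6-31G(d), 31.2 kcal/mol at M06-2X/6-311+G(d,p), 34.9 kcal/mol at M06-2X/def2-TZVP and 37.6 kcal/mol at ωB97M-V/def2-TZVP.

Last, does a surrounding continuum move the barrier? Going from the gas phase to the SMD (solvation model based on density) continuum model of acetonitrile at B3LYP-D3(BJ)/def2-SVP, in electronic energy, moves the barrier, counted from the reactant at its lowest located minimum, by 1.0 kcal/mol, which counts as about the same. A second medium completes the question: going from the gas phase to the SMD (solvation model based on density) continuum model of toluene at B3LYP-D3(BJ)/def2-SVP, in electronic energy, moves the barrier, counted from the reactant at its lowest located minimum, by 0.5 kcal/mol, which counts as about the same.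

Where, then, does the step lead? The path has a reaction energy in electronic energy between the minima at the two ends of the path at ωB97M-V/def2-TZVP//B3LYP-D3(BJ)/def2-SVP in the gas phase that comes to 24.8 kcal/mol. The step ends with a reaction energy in electronic energy between the separate, relaxed molecules of the two sides at ωB97M-V/def2-TZVP//B3LYP-D3(BJ)/def2-SVP in the gas phase that comes to 21.6 kcal/mol. The blind forecast of 6.0 kcal/mol for the reaction energy in electronic energy between the separate, relaxed molecules of the two sides at ωB97M-V/def2-TZVP//B3LYP-D3(BJ)/def2-SVP in the gas phase was 15.6 kcal/mol too low.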